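Student: What happens when this azide meets this nitrile, and how much does it cost?

Tutor: Begin with the groups on the reacting atoms in `C[Si](C)(C)C[N:5]=[N+:6]=[N-:8].FC(F)(F)[C:2]#[N:9]>>C[Si](C)(C)C[n:5]1[n:6][n:8][n:9][c:2]1C(F)(F)F`. N5 carries a methylene end, and that methylene carries the trimethylsilyl group, while C2 carries the trifluoromethyl group. Partner A is `C[Si](C)(C)C[N:5]=[N+:6]=[N-:8]`, which bears N5, N6 and N8, and partner B is `[N:9]#[C:2]C(F)(F)F`, which bears C2 and N9. As drawn, from left to right, this step is a 1,3-dipolar cycloaddition of an organic azide to a nitrile.

Now read the bonds off the drawing. N5, N6 and N8 stand in a chain, and C2 and N9 are joined by a triple bond. N5 has to join C2, and N8 has to join N9, so two bonds form. The product holds a five-membered ring of four nitrogens and one carbon.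

That leaves several open questions. Does an intermediate stand between the two new bonds, or is there a single passage? Along the path the bonds change in one stage, and the saddle point has a single imaginary frequency of 385i cm-1.

How long are the new bonds at that saddle point? The optimised structure has lengths of 1.89 Å for N5-C2 and 2.24 Å for N8-N9 at the transition state. The finished ring has N5-C2 measuring 1.35 Å at the product end of the path and N8-N9 measuring 1.35 Å.

Lengths are one measure, and bond orders are another. By bond order is meant the Wiberg bond order in the IAO basis, by charge the IAO charge, at B3LYP-D3(BJ)/def2-SVP. How far have the new bonds come? The bond order of N5-C2 at the transition state, 0.41, is larger than that of N8-N9, 0.28, and on average the two forming bonds stand at 27% of their change in bond order at the transition state. The transition state is early.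

Which partner gives electrons on the way up? Partner A has given up 0.18 e of charge at the transition state, and partner B has taken up 0.18 e of charge at the transition state. Among the frontier orbitals, the gap from the HOMO of partner B to the LUMO of partner A at B3LYP-D3(BJ)/def2-SVP, 10.1 eV, is larger than the gap from the HOMO of partner A to the LUMO of partner B at B3LYP-D3(BJ)/def2-SVP, 5.6 eV.

Now we can turn to the energies. The level is ωB97M-V/def2-TZVP//B3LYP-D3(BJ)/def2-SVP in the gas phase and the energies are given in electronic energy with zero-point energy, unless something else is named; a barrier is counted from the separated molecules. What does it cost to bend each partner into shape, and what do the bent partners get back from each other? The 18.8 kcal/mol of electronic energy to distort partner A, the 10.0 kcal/mol of electronic energy to distort partner B and the electronic interaction energy of -18.0 kcal/mol between them add up to the barrier of 10.8 kcal/mol in electronic energy above the separated molecules at B3LYP-D3(BJ)/def2-SVP in the gas phase.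

How high is the climb on the convention we just set? The calculation gives a 16.8 kcal/mol barrier in electronic energy with zero-point energy above the separated molecules at ωB97M-V/def2-TZVP//B3LYP-D3(BJ)/def2-SVP in the gas phase.

And where does the step end? It closes with a reaction energy in electronic energy with zero-point energy between the separate, relaxed molecules of the two sides at ωB97M-V/def2-TZVP//B3LYP-D3(BJ)/def2-SVP in the gas phase that comes to -39.6 kcal/mol.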